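Given `CC[C:2]#[N+:7][O-:9].COB(OC)[C:4]#[CH:1]>>CC[c:2]1[n:7][o:9][c:4](B(OC)OC)[cH:1]1`, the forecaster thought of the boron on the triple bond as the group that matters. The step drawn here, read from left to right, is a 1,3-dipolar cycloaddition of a nitrile oxide to an alkyne. Here partner A is `CC[C:2]#[N+:7][O-:9]`, which bears C2, N7 and O9, and partner B is `[CH:1]#[C:4]B(OC)OC`, which bears C1 and C4. A synthetic chemist reads the drawing plainly. The ethyl group sits on C2, the boron with its two methoxy groups sits on C4, and C1 holds a hydrogen at the end of the triple bond. C2-C1 and O9-C4 are the new bonds, and they close a ring of five atoms with N7 in it. In the product the boron stands on the ring carbon joined to oxygen, and the ethyl group stands on the ring carbon joined to nitrogen. That much needs no computer. What a chemist wants next is how hard the two molecules are to bring together, and how far the new bonds have got at the top of the climb.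

The forecaster reasoned that the empty orbital on boron would pull on the triple bond and lower its unoccupied orbital. It reasoned, mistakenly, that boron should make the carbon bearing it the electrophilic end of the alkyne, when such a pull in fact gives that role to the far carbon, C1. The forecaster expected the oxygen to act as the nucleophilic end of the dipole, and, on its mistaken view of the alkyne, that this pairing should ease the usual mismatch. It argued that the two methoxy groups would damp the pull of boron and keep the activation moderate. The forecaster expected a barrier somewhat under that of an unactivated alkyne with a nitrile oxide. It concluded that forming this ring should release a great deal of energy. The transition state should then come early, with both new bonds still long. The forecaster expected the carbon-oxygen bond to stay the longer of the two, since oxygen should be the less eager partner.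

Now to the calculation: here the level is M06-2X/def2-TZVP//B3LYP-D3(BJ)/def2-SVP in the gas phase, energies are told in electronic energy and a barrier is measured from the separated molecules, save where something else is named. Take the frontier orbitals next, where the calculation has the HOMO of partner A at -6.8 eV at B3LYP-D3(BJ)/def2-SVP and the LUMO of partner B at -0.4 eV at B3LYP-D3(BJ)/def2-SVP. The gap from the HOMO of partner B to the LUMO of partner A at B3LYP-D3(BJ)/def2-SVP, 8.2 eV, is larger than the gap from the HOMO of partner A to the LUMO of partner B at B3LYP-D3(BJ)/def2-SVP, 6.4 eV. How high is the climb? The calculation gives a barrier that comes to 13.6 kcal/mol above the separated molecules, in electronic energy at M06-2X/def2-TZVP//B3LYP-D3(BJ)/def2-SVP in the gas phase. The blind forecast of 10.5 kcal/mol for the barrier in electronic energy above the separated molecules at M06-2X/def2-TZVP//B3LYP-D3(BJ)/def2-SVP in the gas phase turned out 3.1 kcal/mol too low. For the whole step there is a reaction energy of -75.9 kcal/mol between the separate, relaxed molecules of the two sides, in electronic energy at M06-2X/def2-TZVP//B3LYP-D3(BJ)/def2-SVP in the gas phase.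

The saddle point has a single imaginary frequency of 406i cm-1, and the path runs in one stage. Start with the new carbon-carbon contact, where the optimised structure has C2-C1 measuring 2.14 Å at the transition state. The forecast of 2.18 Å for C2-C1 turned out 0.04 Å too long, which counts as a hit. The carbon-oxygen contact comes next, and the same structure has O9-C4 measuring 2.53 Å. The forecast of 2.32 Å for O9-C4 turned out 0.21 Å too short. In the finished ring the calculation has C2-C1 measuring 1.43 Å at the product end of the path and O9-C4 measuring 1.36 Å.

For the amount of bonding at the top of the climb, bond orders are Wiberg bond orders in the IAO basis and charges are IAO charges, at B3LYP-D3(BJ)/def2-SVP. The saddle point carries a bond order of 0.30 for C2-C1 at the transition state and a bond order of 0.15 for O9-C4. The bonds already present in the two molecules stand at a bond order of 1.41 for N7-O9, a bond order of 2.13 for C2-N7 and a bond order of 2.59 for C1-C4. Turning to the motion over the top, C2-C1 makes up 82% of the stretching of the two forming bonds in the imaginary mode, and O9-C4 makes up 18% of the stretching of the two forming bonds in the imaginary mode. Along the path O9-C4 lags behind C2-C1, and the calculation adds a synchronicity of 0.72 at the transition state. On the way to the ring, C2-C1 stands at 24% of its change in bond order at the transition state, and O9-C4 stands at 13% of its change in bond order. The two forming bonds have made 19% of their change in bond order on average. The blind forecast that the transition state would be early holds: this is an early transition state.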